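We start with what is drawn on the board: `C=C/[CH:7]=[N+:4](/C)[CH2-:8].COC(=O)OC[C:6]#[CH:5]>>C=C[C@@H:7]1[N:4](C)[CH2:8][CH:5]=[C:6]1COC(=O)OC`. As drawn, from left to right, this step is a 1,3-dipolar cycloaddition of an azomethine ylide to an alkyne.

Take the left partner, the one with the nitrogen. C7 carries a vinyl group and one hydrogen, and it is double-bonded to N4. N4 carries a methyl group and the positive formal charge. C8 is a methylene end bonded to N4, and it carries the negative formal charge. Now the alkyne. C5 is its terminal carbon and carries one hydrogen. C6 carries a methylene group, and through an oxygen that methylene leads on to the methyl carbonate group.

On the right of the board the formal charges are gone. The product as drawn holds a five-membered ring of one nitrogen and four carbons. Two bonds form, C7-C6 and C8-C5. C7-N4 drops to a single bond. C6-C5 is drawn triple on the left and double on the right, and that double bond stands in the new ring. The vinyl group on C7, the methyl group on N4 and the carbonate side chain on C6 appear on both sides as they were drawn.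

What the drawing leaves open is the path. We need the place and the height of the transition state, and we need the sequence of the two new bonds. To talk about energies, we fix a convention: unless something else is named, an energy here is an electronic energy at B3LYP-D3(BJ)/def2-SVP in the gas phase and a barrier is counted from the complex of the two partners. To talk about bonds, we fix another: bond orders are Wiberg bond orders in the IAO basis.

Where on the path does the transition state lie? 24% of the stretch of the path in which the bonds change lies before the transition state. And how high does it stand? We find a 4.9 kcal/mol barrier in electronic energy above the complex of the two partners at B3LYP-D3(BJ)/def2-SVP in the gas phase. Beside it stands a 5.1 kcal/mol barrier in electronic energy above the complex of the two partners at ωB97M-V/def2-TZVP//B3LYP-D3(BJ)/def2-SVP in the gas phase.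

At this place we look at the pairs C7 and C6, C8 and C5: once 24% of the stretch of the path in which the bonds change lies behind, the electronic energy at B3LYP-D3(BJ)/def2-SVP in the gas phase has come to 4.9 kcal/mol above the complex of the two partners; C7-C6 measures 2.67 Å (bond order 0.14), C8-C5 measures 2.34 Å (0.26).

Do the two new bonds change together or one after the other? Along the path C8-C5 changes before C7-C6.

How do C7-C6 and C8-C5 stand at a point beyond the transition state? Once 75% of the stretch of the path in which the bonds change lies behind, the electronic energy at B3LYP-D3(BJ)/def2-SVP in the gas phase has come to 29.8 kcal/mol below the complex of the two partners; C7-C6 measures 2.05 Å (bond order 0.66), C8-C5 measures 1.59 Å (0.94). The path goes on beyond the point at 75% of that stretch: the energy there is still 41.0 kcal/mol above the minimum at the product end of the path. The step as a whole carries a reaction energy of -70.8 kcal/mol in electronic energy between the minima at the two ends of the path at B3LYP-D3(BJ)/def2-SVP in the gas phase.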